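The forecaster in this case could see the drawn structures, the bonds that change, and what was being asked; it could see no number from the calculation, neither an energy nor a distance. The step before it was this: `O=C(C(F)(F)F)/[C:4](=[CH:9]\CCC[CH:3]=[CH2:2])[CH:6]=[CH2:5]>>O=C(C(F)(F)F)[C:4]1=[CH:6][CH2:5][CH2:2][C@H:3]2CCC[C@@H:9]21`. The step drawn here, read from left to right, is an intramolecular Diels-Alder reaction.

The drawing alone settles a good deal. C4 carries the trifluoroacetyl group and is double-bonded to C9. C4 is also joined by a single bond to C6, which is double-bonded to the methylene end C5. C9 bears a chain of three methylene groups ending at C3, the inner carbon of a terminal alkene whose methylene end is C2. The two new bonds are C9-C3 and C5-C2. C4-C6 rises to a double bond, while C9-C4, C6-C5 and C3-C2 each drop to a single bond. The product as drawn holds a five-membered ring fused to a six-membered ring, and the path discussed here has a trans ring fusion at the saddle point.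

From these structures the forecaster reasoned that the trifluoroacetyl group on C4 would lower the frontier orbital energies of the diene and polarize it. The forecaster judged the unactivated terminal alkene to be only a modest match for that diene. It reasoned that the tether would pay part of the entropy cost, and it thought that a trans ring junction on only three linking carbons would exact something in return. From that balance a figure for the barrier was guessed. The two forming bonds were expected to be unequal. The forecaster reasoned that C9-C3 would be the shorter because the tether would constrain it and the polarizing carbon C4 would lie beside it. C5-C2 between the two unsubstituted termini was expected to be the longer, and a length was guessed for each. The forecaster concluded that the transition state would sit roughly midway between reactant and product.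

Now to the calculation. The setting, unless another is named: electronic energy, ωB97M-V/def2-TZVP//B3LYP-D3(BJ)/def2-SVP, the gas phase, with a barrier measured from the reactant at its lowest located minimum. The climb to the saddle point appears there as a barrier that comes to 22.1 kcal/mol above the reactant at its lowest located minimum, in electronic energy at ωB97M-V/def2-TZVP//B3LYP-D3(BJ)/def2-SVP in the gas phase. The blind forecast of 22.0 kcal/mol for the barrier in electronic energy above the reactant at its lowest located minimum at ωB97M-V/def2-TZVP//B3LYP-D3(BJ)/def2-SVP in the gas phase proved 0.1 kcal/mol too low, which counts as a hit. The step as a whole comes out with a reaction energy of -42.4 kcal/mol between the reactant and the product, each at its lowest located minimum, in electronic energy at ωB97M-V/def2-TZVP//B3LYP-D3(BJ)/def2-SVP in the gas phase.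

The saddle point itself carries a single imaginary frequency of 472i cm-1. Its geometry places C9-C3 at 2.16 Å at the transition state. The forecast of 2.15 Å for C9-C3 proved 0.01 Å too short, which counts as a hit. The other forming bond appears as C5-C2 at 2.32 Å. The forecast of 2.30 Å for C5-C2 proved 0.02 Å too short, which counts as a hit. Once the step is complete, the structure has C9-C3 at 1.53 Å at the product end of the path and C5-C2 at 1.54 Å. In the motion across the saddle point, C9-C3 makes up 46% of the stretching of the two forming bonds in the imaginary mode, and C5-C2 makes up 54% of the stretching of the two forming bonds in the imaginary mode.

The remaining question is where the saddle point stands along the path. Charges are IAO charges and bond orders are Wiberg bond orders in the IAO basis, at B3LYP-D3(BJ)/def2-SVP. The bond order of C9-C3 at the transition state, 0.39, and that of C5-C2, 0.34, are about the same. Among the bonds already present, the conjugated unit shows C4-C6 with a bond order of 1.30 at the transition state and C9-C4 with a bond order of 1.36. The two terminal double bonds as drawn show C6-C5 with a bond order of 1.56 and C3-C2 with a bond order of 1.50. Expressed as progress, C9-C3 has made 39% of its change in bond order, and C5-C2 has made 34% of its change in bond order. The two forming bonds have made 36% of their change in bond order on average. The structure has a synchronicity of 0.93 at the transition state, and along the path the bonds change in one stage. The blind forecast that the transition state would be central does not hold: the saddle point is early.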